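The bonds to be made and changed are read off the atom labels of the reaction `CC(C)(C)/[C:9]([CH+][CH:7]=[CH2:1])=[CH:3]\C(F)(F)F>>CC(C)(C)[C:9]1=C[CH+:7][CH2:1][C@@H:3]1C(F)(F)F`: C1-C3 has to be made, while C1-C7 and C9-C3 each drop to a single bond. The step drawn here, read from left to right, is a 4 pi electrocyclic ring closure of a pentadienyl cation. The reactant `[CH2:1]=[CH:7][CH+]/[C:9](=[CH:3]/C(F)(F)F)C(C)(C)C` is an open chain of five carbons, running from C1 through C7, an unlabelled carbon and C9 to C3, and it holds no ring. C1 is a terminal methylene carbon, doubly bonded to C7, and C7 bears one hydrogen. The unlabelled carbon between C7 and C9 bears one hydrogen and the formal positive charge. C9 carries a tert-butyl group, has no hydrogen and is doubly bonded to C3. C3 bears one hydrogen and a trifluoromethyl group. The two ends of the chain, C1 and C3, are the atoms that have to meet. The tert-butyl and trifluoromethyl groups take no part in the bond changes as drawn: each stays on its carbon. In the product `CC(C)(C)[C:9]1=C[CH+:7][CH2:1][C@@H:3]1C(F)(F)F`, the new C1-C3 bond closes a five-membered ring of C1, C3, C9, the unlabelled carbon and C7. C1 is now a ring methylene carbon, and C3 is a stereocentre, drawn with one configuration, that bears its hydrogen and the trifluoromethyl group. C9 is drawn doubly bonded to the unlabelled carbon, and the formal positive charge is drawn on C7. Both barriers are electronic energies in the gas phase, counted from the reactant at its lowest located minimum, on geometries from B3LYP-D3(BJ)/def2-SVP. The barrier of this step: 5.1 kcal/mol at B3LYP/def2-SVP; 3.4 kcal/mol at B3LYP-D3(BJ)/def2-SVP; the move, -1.7 kcal/mol. In its class, 188 steps computed alike, the same change comes to -1.3 kcal/mol in the median and to between -2.4 kcal/mol and -0.2 kcal/mol in eight of ten: this step lies inside that span. A next step of this class computed alike: its barrier at B3LYP/def2-SVP plus the class's median, give or take 1.1 kcal/mol, is what to expect at B3LYP-D3(BJ)/def2-SVP: it held in eight of ten or more of these steps. For this step too the sum came within the allowance: 3.8 kcal/mol, 0.4 kcal/mol from its barrier at B3LYP-D3(BJ)/def2-SVP; with nothing added the two barriers lie 1.7 kcal/mol apart; this step is one of the 188 steps counted.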